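`CC1O[C:9](C)(O)[C:1]1(N)[OH:3]>>CC(O[CH:9](C)O)[C:1](N)=[O:3]`

As drawn, the starting material is a four-membered ring of one oxygen and three carbons; two neighbouring ring carbons each carry a hydroxyl group, one of them also an amino group, the other a methyl group. The ring opens to a chain that ends in a primary amide. C9-C1 breaks, O3-H3 breaks, C9-H3 forms.

Reactant end of the path, transition state, product end: in that order, the named atoms' IAO charges, at B3LYP-D3(BJ)/def2-SVP, in e: H3 0.34, 0.34, 0.13; O3 -0.52, -0.48, -0.48; C1 0.31, 0.42, 0.42; C9 0.36, 0.03, 0.28.

C9 is the ring carbon that holds a methyl group, a hydroxyl group and the ring oxygen, and the calculation finds that at the transition state C9 is more negative than at the reactant end of the path, by 0.33 e, and than at the product end, by 0.25 e. C1 is the neighbouring ring carbon, the one with the amino group and the hydroxyl oxygen O3, and it ends as the amide carbon; the largest shift toward positive charge among the named atoms on the way to the transition state is C1's: 0.11 e.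

Bond by bond, the Wiberg order (IAO basis, at B3LYP-D3(BJ)/def2-SVP) at the reactant end of the path, the transition state, the product end: C9-H3 0.00, 0.18, 0.92; O3-H3 0.86, 0.62, 0.00; C9-C1 0.88, 0.20, 0.00; C1-O3 0.99, 1.20, 1.72.

C9-C1 is the ring bond between the two hydroxyl-bearing carbons, and C9-H3 is the new bond to the hydrogen that starts on O3; at the transition state C9-C1, which breaks, has gone through 78% of its change in bond order, the most among the bonds that form or break, and C9-H3, which forms, through 20%, the least. The four reacting atoms H3, O3, C1 and C9 make up the ring of the transition state. In the mode that belongs to the single imaginary frequency of 896i cm-1 at the transition state, C9-H3 has the largest share of the stretching of the three forming and breaking bonds: 80%.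

Added up over the changing bonds that end at one atom, the Wiberg orders at the reactant end of the path, at the transition state and at the product end come to: C9 (C9-H3 and C9-C1): 0.88, 0.38, 0.92, lowest at the transition state; C1 (C9-C1 and C1-O3): 1.87, 1.40, 1.72, lowest at the transition state.

Of every 100 named atoms, in the steps computed for this set as this one was, that have two or more changing bonds and are more negative at the transition state than at either end of the path, the sum of these bonds' orders is lowest at the transition state, by 0.10 or more against both ends, in 95, neither lowest nor highest by that much in 5, and highest in 0; C9 is one of the 95 with the lowest sum at the transition state.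

For opening the ring at C9-C1 with the hydrogen H3 passed across from O3, the computed result is a 60.1 kcal/mol barrier in electronic energy above the minimum at the reactant end of the path at ωB97M-V/def2-TZVP//B3LYP-D3(BJ)/def2-SVP in the gas phase.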